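Start with what sits on or next to the reacting atoms in `Cl[C:7]#[N+:8][N-:6]c1ccccc1.COC(OC)[C:3]#[CH:5]>>COC(OC)[c:3]1[n:6](-c2ccccc2)[n:8][c:7](Cl)[cH:5]1`. In `Cl[C:7]#[N+:8][N-:6]c1ccccc1`, C7 carries a chlorine and is triple-bonded to N8, N8 is drawn with a positive charge, and N6, drawn with a negative charge, carries a phenyl group. In `COC(OC)[C:3]#[CH:5]`, C3 and C5 are the two ends of a triple bond. C5 carries one hydrogen, and C3 carries a dimethoxymethyl group, a carbon with two methoxy groups and one hydrogen of its own. On the right stands `COC(OC)[c:3]1[n:6](-c2ccccc2)[n:8][c:7](Cl)[cH:5]1`. As drawn, from left to right, this step is a 1,3-dipolar cycloaddition of a nitrile imine to an alkyne.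

The three-atom chain C7, N8, N6 of the one molecule meets the two alkyne carbons of the other. Two bonds form: C7-C5 and N6-C3. Each new bond joins one end of the chain to one end of the alkyne. The product is a pyrazole, a ring of five atoms running C3, N6, N8, C7, C5 and back to C3. Nothing is lost from either molecule, and no bond between two atoms is gone outright. C5-C3 and C7-N8 are triple bonds on the left and ring bonds on the right. The formal charges of the left side are absent on the right. In the product the phenyl group and the dimethoxymethyl group stand on neighbouring ring atoms, N6 and C3, and the chlorine on C7 has N8 and C5 as its ring neighbours.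

Both levels are run on one set of geometries, from B3LYP-D3(BJ)/def2-SVP; by reaction energy is meant the difference between the separate, relaxed molecules of the two sides; the energies are electronic, in the gas phase. For this step the calculation gives a reaction energy of -113.8 kcal/mol at M06-2X/def2-TZVP and of -118.6 kcal/mol at ωB97M-V/def2-TZVP; the shift is -4.8 kcal/mol. Within the class, over 384 counted steps, the median shift is -4.0 kcal/mol, with eight of ten between -5.1 kcal/mol and -3.1 kcal/mol; among those counted, this step lies inside that span. With a further step of this class in hand, its reaction energy at M06-2X/def2-TZVP less 4.0 kcal/mol stands for the one at ωB97M-V/def2-TZVP, allowing 1.1 kcal/mol, as far as that span reaches from the median; the margin tells how well the one level can stand in for the other in this class, not how accurate either is. For this step the rule yields -113.8 kcal/mol less 4.0 kcal/mol, that is -117.8 kcal/mol; the calculation at ωB97M-V/def2-TZVP has -118.6 kcal/mol, a gap of 0.8 kcal/mol, inside the margin.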